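`CC(C)(C)O[C@H:6]1[CH:5]=[CH:3][CH2:9]1>>CC(C)(C)O/[CH:6]=[CH:5]/[CH:3]=[CH2:9]`

`Brc1ccc([C@H:6]2[CH:5]=[CH:3][CH2:9]2)cc1>>Brc1ccc(/[CH:6]=[CH:5]/[CH:3]=[CH2:9])cc1`

Read from left to right, both reactions drawn here are of one class: each is an electrocyclic ring opening of a cyclobutene.

The single change between the two structures is the group on C6: the tert-butoxy member carries a tert-butoxy group there, and the 4-bromophenyl member carries a 4-bromophenyl group. In the tert-butoxy member, the group is bound to C6 through its oxygen, and that oxygen also bears a carbon with three methyl groups. In the 4-bromophenyl member, the group is bound to C6 through a carbon of a benzene ring, and the bromine stands on the ring carbon opposite that attachment. Each reactant is a cyclobutene, with four carbon atoms in the ring and one double bond among them. The ring runs through C6, C5, C3 and C9; C5-C3 is the double bond, C9 is a methylene carbon, and C6 is a stereocentre bearing one hydrogen besides the group. In both members, C6-C9 breaks and the ring opens. C5-C3 drops to a single bond. C6-C5 rises to a double bond, and C3-C9 rises to a double bond. The changed group sits directly on C6, one end of the breaking bond. Each product is an open-chain diene with C9 as its terminal methylene and the group still on C6, trans to C3 across C6-C5.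

No structure is optimised anew for either level: the geometries are those of B3LYP-D3(BJ)/def2-SVP; the barriers are told in electronic energy, in the gas phase; which barrier is the lower is said only for gaps over 1.0 kcal/mol; both members' barriers are counted from the reactant at its lowest located minimum.

The barriers at B3LYP-D3(BJ)/def2-SVP are 23.4 kcal/mol for the tert-butoxy member and 27.3 kcal/mol for the 4-bromophenyl member; between the two lies a gap of 3.9 kcal/mol, the tert-butoxy member being the lower.

For the tert-butoxy member the barrier at B3LYP-D3(BJ)/def2-TZVP is 21.7 kcal/mol, for the 4-bromophenyl member it is 25.2 kcal/mol; the gap is 3.5 kcal/mol, and the lower barrier is the tert-butoxy member's.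

Going from B3LYP-D3(BJ)/def2-SVP to B3LYP-D3(BJ)/def2-TZVP, the barrier of the tert-butoxy member moves by -1.7 kcal/mol, that of the 4-bromophenyl member by -2.1 kcal/mol; with its sign, as the 4-bromophenyl member's barrier less the tert-butoxy member's, the gap reads +3.9 kcal/mol and then +3.5 kcal/mol: a move of 0.4 kcal/mol.

Over 177 counted pairs, made of 120 reactions of this class, the same change of level moves a barrier by 2.2 kcal/mol in the median and a pair's gap by 0.1 kcal/mol, sizes without sign; eight of ten gaps move by 0.4 kcal/mol or less; of the 110 pairs whose gap is called at B3LYP-D3(BJ)/def2-SVP, the order is kept at B3LYP-D3(BJ)/def2-TZVP by 98, turned round by none and too close to call for 12; the count holds this pair too.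

If a further pair of this class is in question, the gap at B3LYP-D3(BJ)/def2-TZVP is usually found within 0.4 kcal/mol of the gap at B3LYP-D3(BJ)/def2-SVP; the barriers themselves move at least twice as far: 2.2 kcal/mol in the median against 0.1 kcal/mol; these numbers are on the change of level alone, not on how true either level is.

The gap of this pair moves by 0.4 kcal/mol, which lies within the 0.4 kcal/mol of eight in ten; and the order stands: the lower barrier is the tert-butoxy member's at B3LYP-D3(BJ)/def2-SVP and at B3LYP-D3(BJ)/def2-TZVP.

How often such an estimate holds was counted on some computed cases of the class; for further cases it may hold less often.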